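`C=C[N:9]=[N+:3]=[N-:8].Brc1ccc([C:6]#[CH:7])cc1`

Reacting atoms and what they carry: N9 has a vinyl group, C6 has a benzene ring with bromine para to the alkyne, C7 has one hydrogen, and N8 is the bare end of the azide. The reaction as drawn: `C=C[N:9]=[N+:3]=[N-:8].Brc1ccc([C:6]#[CH:7])cc1>>C=C[n:9]1[n:3][n:8][cH:7][c:6]1-c1ccc(Br)cc1`. As drawn, from left to right, this step is a 1,3-dipolar cycloaddition of an azide to an alkyne.

The azide, `C=C[N:9]=[N+:3]=[N-:8]`, is a chain of three nitrogens, N9, N3 and N8, drawn with a formal positive charge on N3 and a formal negative charge on N8. The alkyne, `[CH:7]#[C:6]c1ccc(Br)cc1`, is terminal, with a triple bond between C6 and C7. Two bonds form. N9-C6 joins the vinyl-bearing nitrogen to the aryl-bearing carbon, and N8-C7 joins the end nitrogen to the carbon with the hydrogen. The product, `C=C[n:9]1[n:3][n:8][cH:7][c:6]1-c1ccc(Br)cc1`, is a triazole, a five-membered ring of three nitrogens and two carbons, drawn with no formal charges. C6-C7, triple in the alkyne, and N3-N8, double in the azide, are both ring bonds in the product.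

One level serves throughout, B3LYP-D3(BJ)/def2-SVP, and the energies are electronic; nothing was optimised in a solvent model: the gas-phase geometries are kept, and the energy in such a model is computed on them as they are; as its zero a barrier has the separated molecules. From a conductor-like polarizable continuum model of acetonitrile to the SMD (solvation model based on density) continuum model of acetonitrile this step's barrier goes from 15.4 kcal/mol to 14.3 kcal/mol: a change of -1.1 kcal/mol. Taking the 465 counted steps of the class together, this change of model moves the barrier by -1.1 kcal/mol in the median; -1.3 kcal/mol to -0.8 kcal/mol covers eight of ten steps; this step, itself counted, lies within that span. Should a further step of the class come up, take 1.1 kcal/mol off its barrier in the conductor-like model of acetonitrile to estimate the one in the SMD model of acetonitrile, plus or minus 0.3 kcal/mol (so far does the span reach from its median); no error of a continuum model is in that margin, only the spread of the shift. For the step at hand, 15.4 kcal/mol less 1.1 kcal/mol gives 14.3 kcal/mol, the very value computed in the SMD model of acetonitrile, to the tenth; with nothing taken off the gap would be 1.1 kcal/mol.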